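`CCC(=O)[C@@H:3]1C[CH:5]=[CH:8][CH:7]=[CH:4]1`

Student: How high is the barrier when H3 moves from C3 to C5 in this cyclohexadienyl ketone, and what does the transition state look like?

Tutor: Let us start with what a forecaster thought on seeing only the structures, `CCC(=O)[C@@H:3]1C[CH:5]=[CH:8][CH:7]=[CH:4]1` going to `CCC(=O)[C:3]1=[CH:4][CH:7]=[CH:8][CH2:5]C1`. The forecaster pictured a hydrogen migrating across the diene of the ring in a single pericyclic event. It reasoned that the ketone on C3 was the only electronic handle in the molecule. In the reactant as drawn, the carbonyl group sits on a saturated carbon; in the product it stands next to a ring double bond. The forecaster reasoned that this new conjugation should make the step release energy. It thought that the carbonyl group could already take up some electron density from C3 at the transition state, and that this should bring the barrier down somewhat. For the s-trans arrangement the forecaster expected this help to be limited. Against that, the forecaster argued that a hydrogen shift in a six-membered diene should be intrinsically hard, since the ends of the diene were thought to lie apart and the ring would have to pucker. From these two considerations it guessed its barrier.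

On geometry, the forecaster assumed that the hydrogen would sit roughly midway between the carbon it leaves and the carbon it joins. It expected the pull of the conjugation to keep the breaking bond a little shorter than the forming one. The forecaster judged that the transition state would be central.

Now to the structures themselves. H3-C3 breaks and H3-C5 forms. C3-C4 rises to a double bond, and so does C7-C8. C4-C7 drops to a single bond, and C8-C5 does likewise. The propanoyl group stays on C3 throughout.

Take the departing bond as the starting point. The optimised reactant has an H3-C3 distance of 1.11 Å at the reactant end of the path, and at the saddle point the calculation finds an H3-C3 distance of 1.50 Å at the transition state. For that bond, the forecast of 1.39 Å for H3-C3 came out 0.11 Å too short, which counts as a hit. The new bond comes next: the same structure shows an H3-C5 distance of 1.54 Å, on the way to an H3-C5 distance of 1.11 Å at the product end of the path. The blind forecast of 1.44 Å for H3-C5 at the transition state came out 0.10 Å too short, which counts as a hit.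

How far have the bonds come by then? A word on the quantities is needed here: the bond orders are of Wiberg's kind, in the IAO basis and the charges are IAO charges, at B3LYP-D3(BJ)/def2-SVP. The hydrogen is attached with a bond order of 0.43 for H3-C3 at the transition state and a bond order of 0.41 for H3-C5. Around the carbon chain, the computed structure carries a bond order of 1.31 for C3-C4, a bond order of 1.50 for C4-C7 and a bond order of 1.40 for C7-C8, and the chain ends with a bond order of 1.43 for C8-C5. As for the course of the migration, along the path the bonds change in one stage, and along the path H3-C3 and H3-C5 change together. Counted against the end points, on average the two forming and breaking bonds stand at 48% of their change in bond order at the transition state. On the position of the saddle point, the blind forecast that the transition state would be central holds: this is a central transition state.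

The charges on the moving atom can be set side by side: the calculation has H3 with a charge of 0.14 e at the reactant end of the path and H3 with a charge of 0.13 e at the transition state.

That leaves your question about the energy. The convention is this: barriers are counted from the minimum at the reactant end of the path; unless something else is named they are given in electronic energy with zero-point energy, in the gas phase, at ωB97M-V/def2-TZVP//B3LYP-D3(BJ)/def2-SVP. Across the whole step there is a reaction energy in electronic energy with zero-point energy between the minima at the two ends of the path at ωB97M-V/def2-TZVP//B3LYP-D3(BJ)/def2-SVP in the gas phase that comes to -4.8 kcal/mol. The climb to the saddle point is a barrier in electronic energy with zero-point energy above the minimum at the reactant end of the path at ωB97M-V/def2-TZVP//B3LYP-D3(BJ)/def2-SVP in the gas phase that comes to 36.9 kcal/mol. Here the blind forecast of 34.0 kcal/mol for the barrier in electronic energy with zero-point energy above the minimum at the reactant end of the path at ωB97M-V/def2-TZVP//B3LYP-D3(BJ)/def2-SVP in the gas phase came out 2.9 kcal/mol too low.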